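Bonds to make and change in `COC(=O)[N-:1][N+:7](C)=[CH2:8].CO[C:4]#[C:2]C>>COC(=O)[N:1]1[N:7](C)[CH2:8][C:2](C)=[C:4]1OC`: C8-C2 forms, N1-C4 forms, C8-N7 drops to a single bond and C2-C4 drops to a double bond. Nothing breaks outright, and nothing leaves.

Reading the left partner atom by atom: `[CH2:8]=[N+:7](C)[N-:1]C(=O)OC` is an open chain. The methoxycarbonyl group sits on N1, N1 is joined to N7, and N7 carries a methyl group and a double bond to the methylene carbon C8. The formal charges are minus on N1 and plus on N7. So the chain of N1, N7 and C8 has two reacting ends, N1 and C8, with N7 between them.

The other partner, `C[C:2]#[C:4]OC`, offers two reacting atoms: C4 bears the methoxy group, C2 bears the methyl group, and a triple bond joins them. The two ends of that triple bond are different. The drawn product pairs C8 with C2, the carbon with the methyl group, and N1 with C4, the carbon with the methoxy group. Each carbon of the triple bond gets one new neighbour.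

Now the product, `COC(=O)[N:1]1[C:4](OC)=[C:2](C)[CH2:8][N:7]1C`. Three atoms from one partner and two from the other make a ring of five, running N1, N7, C8, C2, C4 and back to N1. C4 holds the methoxy group and N1, and the ring double bond runs from C4 to C2. C2 holds the methyl group and C8. C8 is a methylene carbon between N7 and C2, with both its hydrogens still in place. N7 keeps its methyl group and has three single bonds. N1 keeps the methoxycarbonyl group. The link between N1 and N7 is single on both sides of the arrow. Neither nitrogen bears a formal charge in the product.

What remains is the height of the saddle point on the way from the two partners to this product.

Energies are electronic, at B3LYP-D3(BJ)/def2-SVP; the barrier is counted from the complex of the two partners; each number in a solvent rests on single points at the gas-phase geometries and is set against the gas phase; 0.5 kcal/mol or less counts as about the same. For this step the calculation gives a barrier of 11.7 kcal/mol in the gas phase. Acetonitrile raises the barrier by 1.1 kcal/mol in the conductor-like model and raises it by 1.4 kcal/mol in SMD. Toluene raises the barrier by 0.6 kcal/mol in the conductor-like model and raises it by 0.5 kcal/mol in SMD: the second counts as about the same as in the gas phase. Between the two solvents in the conductor-like model the barrier differs by 0.5 kcal/mol, which counts as about the same. The charges are IAO charges. As drawn, the labelled atoms are N1, N7 and C8 in one partner and C2 and C4 in the other, and at them C8-C2 and N1-C4 form, C8-N7 drops to a single bond and C2-C4 drops to a double bond. Signs aside, the labelled atoms bear 0.15 e less charge at the transition state than at the reactant end of the path. Of every 100 steps computed alike whose labelled atoms bear over 0.10 e less charge, signs aside, at the transition state, acetonitrile in the conductor-like model lowers the barrier in 31, leaves it about the same in 36 and raises it in 33: this step is one of the 33 with the higher barrier; in SMD acetonitrile raises this step's barrier.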